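In `C[Se@@:2](=[O:1])[CH2:3][CH2:6]CCl` selenium Se2 carries a methyl group, the oxygen O1 and the methylene carbon C3. C3 is joined to C6, which bears the hydrogen H6 and a chloromethyl group. The step is `C[Se@@:2](=[O:1])[CH2:3][CH2:6]CCl>>C[Se:2][OH:1].ClC[CH:6]=[CH2:3]`. O1 and H6 are linked through Se2, C3 and C6, and the drawn products require that H6-O1 forms, H6-C6 breaks and C3-Se2 breaks, while C6-C3 rises to a double bond and Se2-O1 drops to a single bond. The selenium fragment leaves as `C[Se]O` and the carbon fragment as `C=CCCl`.

The forecaster pictured a single intramolecular elimination through a cyclic arrangement of the reacting atoms. It reasoned that the polarised selenium-oxygen bond makes O1 basic, and that selenium readily takes up the electrons of the departing bond. The forecaster judged that the chloromethyl group would acidify H6 slightly, and that it would also destabilise the developing alkene slightly, so that its net effect should be small. The eclipsed arrangement was expected to cost some energy, and the missing solvent was expected to leave a polar saddle point without support. For the reaction energy, the forecaster argued that a strong bond from oxygen to hydrogen and a new pi bond should outweigh the weak bond from carbon to selenium and the bond from carbon to hydrogen. It thought that giving up the selenoxide bond would partly offset this.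

A convention comes before any energy: the level is ωB97M-V/def2-TZVP//B3LYP-D3(BJ)/def2-SVP in the gas phase and the energies are given in electronic energy, unless something else is named; a barrier is counted from the reactant at its lowest located minimum. For this saddle point the calculation gives a barrier of 25.6 kcal/mol in electronic energy above the reactant at its lowest located minimum at ωB97M-V/def2-TZVP//B3LYP-D3(BJ)/def2-SVP in the gas phase. The blind forecast of 20.0 kcal/mol for the barrier in electronic energy above the reactant at its lowest located minimum at ωB97M-V/def2-TZVP//B3LYP-D3(BJ)/def2-SVP in the gas phase was 5.6 kcal/mol too low. The two sides of the step are separated by a reaction energy of 3.9 kcal/mol in electronic energy between the separate, relaxed molecules of the two sides at ωB97M-V/def2-TZVP//B3LYP-D3(BJ)/def2-SVP in the gas phase. On the energy balance, the blind forecast of -8.0 kcal/mol for the reaction energy in electronic energy between the separate, relaxed molecules of the two sides at ωB97M-V/def2-TZVP//B3LYP-D3(BJ)/def2-SVP in the gas phase was 11.9 kcal/mol too low.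

The same saddle point carries other values when only the level is exchanged: keeping the structures of the saddle point and of the minima on both sides as B3LYP-D3(BJ)/def2-SVP gave them, the barrier in electronic energy above the reactant at its lowest located minimum in the gas phase is 19.1 kcal/mol at B3LYP-D3(BJ)/def2-SVP, 20.7 kcal/mol at B3LYP-D3(BJ)/6-31G(d), 23.7 kcal/mol at ωB97X-D/def2-SVP, 26.0 kcal/mol at ωB97X-D/def2-TZVP and 25.6 kcal/mol at ωB97M-V/def2-TZVP. Set against the geometry's own level, in electronic energy in the gas phase, the change from B3LYP-D3(BJ)/def2-SVP to B3LYP-D3(BJ)/6-31G(d)//B3LYP-D3(BJ)/def2-SVP raises the barrier, counted from the reactant at its lowest located minimum, by 1.6 kcal/mol. With another functional, in electronic energy in the gas phase, the change from B3LYP-D3(BJ)/def2-SVP to ωB97X-D/def2-SVP//B3LYP-D3(BJ)/def2-SVP raises the barrier, counted from the reactant at its lowest located minimum, by 4.6 kcal/mol. Finally, in electronic energy in the gas phase, the change from B3LYP-D3(BJ)/def2-SVP to ωB97X-D/def2-TZVP//B3LYP-D3(BJ)/def2-SVP raises the barrier, counted from the reactant at its lowest located minimum, by 6.9 kcal/mol.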